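`[H]/N=C1/C[C:1](=O)[N:4]1/[CH:3]=[N:9]/[H]`

Look at the drawing with me: C1 is a carbonyl carbon, and on its neighbour N4 sits a side chain in which C3 carries a double bond to N9: `[H]/N=C1/C[C:1](=O)[N:4]1/[CH:3]=[N:9]/[H]>>[H]/N=C1/C[C:1](=O)[NH:9][CH:3]=[N:4]1`. A carbon-nitrogen bond forms, a carbon-nitrogen bond breaks, a carbon-nitrogen single bond becomes a double bond and a carbon-nitrogen double bond becomes a single bond: this pattern the step shares with the other members of its class, steps that start from one molecule, all from a public data set, all recomputed at one level. For the class it counts which bonds change and which of them share an atom, nothing else in the molecule; no member has more than 9 non-hydrogen atoms.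

What is the reactant? It is a four-membered ring made of C1, N4, a carbon that carries an exocyclic imine group, and a methylene carbon. C1 bears the carbonyl oxygen and is bonded to the methylene carbon and to N4. N4 has no hydrogen, and its three neighbours are C1, C3 and the imine-bearing ring carbon. C3 bears one hydrogen, and so does N9, at the end of the side chain. Which bonds change? The new bond N9-C1 forms and C1-N4 breaks. C3-N4 rises to a double bond, and N9-C3 drops to a single bond. At the saddle point, C1, N4, C3 and N9 form a ring of four atoms. And what is new in the product? You now have a six-membered ring, in which the N-H group of N9 stands between C1 and C3, and C3 has its double bond to N4.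

Both barriers count from the minimum at the reactant end of the path, at B3LYP-D3(BJ)/def2-SVP in the gas phase, with geometries and harmonic frequencies of that level; in this class one molecule passes through the saddle point. Vibrations keep half a quantum each even at absolute zero: the zero-point energy; its change on the way to the saddle point goes into the barrier. The electronic barrier of this step, 48.2 kcal/mol, becomes 46.6 kcal/mol with zero-point energy: the correction amounts to -1.6 kcal/mol. Over 76 counted steps of the class: a median correction of -2.2 kcal/mol, -3.1 kcal/mol to -1.5 kcal/mol for four in five; this step's correction lies inside that range. With only the electronic barrier of a further step in hand: take off 2.2 kcal/mol, keep 0.9 kcal/mol as margin; at least four of five counted steps lay inside. Applied here the rule yields 46.0 kcal/mol, the calculation 46.6 kcal/mol; that leaves 0.6 kcal/mol, which is inside the margin.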